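Which bonds change in the step `C[C@@H]1C[C@:7]2(C)[N:1]=[N:6][C@H:9]1[N:3]=[N:5]2>>C[C@@H]1C[C:7](C)=[N:1][N:6]=[CH:9]1.[N:3]#[N:5]`, and what does the calculation give for it? C7 carries a methyl group and is joined to a methylene carbon; C9 carries a hydrogen and is joined to a ring carbon that bears the second methyl group. The step drawn here, read from left to right, is a retro-Diels-Alder loss of dinitrogen from the bicyclic adduct of an azine and an alkene. The left side is one bicyclic molecule with C7 and C9 as its bridgeheads. Three bridges of two atoms each link them: N1 and N6 joined by a double bond, N5 and N3 joined by a double bond, and the methylene carbon with its methyl-bearing neighbour. The right side holds two molecules. One is dinitrogen, made of N3 and N5. The other is a monocycle whose six-membered ring holds two adjacent nitrogens and four carbons. C7-N5 and N3-C9 are gone on the product side, and no pair of atoms that stood apart in the bicycle is bonded there. N5-N3 rises to a triple bond. C7-N1 rises to a double bond, and C9-N6 rises to a double bond. N6-N1 drops to a single bond. The energies are electronic, in the gas phase; the geometries come from B3LYP-D3(BJ)/def2-SVP and stay the same at both levels; reaction energies are differences between the separate, relaxed molecules of the two sides. At B3LYP-D3(BJ)/def2-SVP this step's reaction energy is -32.2 kcal/mol; at B3LYP-D3(BJ)/def2-TZVP it is -37.5 kcal/mol; that is a shift of -5.3 kcal/mol. For this class (538 counted steps), shifts run from -6.4 kcal/mol to -5.3 kcal/mol in eight cases of ten, with a median of -5.9 kcal/mol; among those counted, this step lies at the upper end of that span. Given a further step of the class, the class's rule gives that step's reaction energy at B3LYP-D3(BJ)/def2-TZVP as the one at B3LYP-D3(BJ)/def2-SVP less 5.9 kcal/mol, allowing 0.6 kcal/mol (how far that span reaches from its median); such a margin covers the move from one level to the other and says nothing of the error left at the second. This step by the rule: -32.2 kcal/mol less 5.9 kcal/mol comes to -38.1 kcal/mol; the value computed at B3LYP-D3(BJ)/def2-TZVP is -37.5 kcal/mol; the two values lie 0.6 kcal/mol apart, inside the margin.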